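The sulfine `CC/[CH:1]=[S+:4]/[O-:5]` carries an ethyl group on C1, the carbon bonded to S4, and S4 bears O5. The alkyne `[CH:9]#[C:8]C(C)=O` has an acetyl group on C8 and a hydrogen on C9. The reaction as drawn is `CC/[CH:1]=[S+:4]/[O-:5].CC(=O)[C:8]#[CH:9]>>CC[C@@H:1]1[S:4][O:5][CH:9]=[C:8]1C(C)=O`. As drawn, from left to right, this step is a 1,3-dipolar cycloaddition of a sulfine (a thiocarbonyl oxide) to an alkyne. The new bonds are C1-C8 and O5-C9, and C1-S4 drops to a single bond. The product `CC[C@@H:1]1[S:4][O:5][CH:9]=[C:8]1C(C)=O` keeps the ethyl group on C1 and the acetyl group on C8, with C8-C9 drawn as a double bond in a five-membered ring.

From the structures one would expect a sensible pairing of the two molecules. The forecaster reasoned that the carbon end of the sulfine would be the nucleophilic site (probably a mistake, as in a sulfine that site is usually the oxygen) and that the acetyl group would make the alkyne electron-poor at its terminal carbon. The forecaster judged that the ethyl group on C1 would add some resistance and would not be decisive. The climb would then be that of a reasonably well-matched addition to an activated alkyne. The forecaster reasoned that trading two pi bonds for two new sigma bonds should be strongly favourable. The forecaster thought that the weak sulfur-oxygen single bond left in the ring would take back part of that gain and that the ketone would gain conjugation only partly. The forecaster concluded that the step should be clearly exothermic but less so than an all-carbon cycloaddition.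

At the transition state the reacting atoms form a ring of five atoms. The level is ωB97M-V/def2-TZVP//B3LYP-D3(BJ)/def2-SVP in the gas phase and the energies are given in electronic energy, unless something else is named; a barrier is counted from the separated molecules. The calculation gives a 15.6 kcal/mol barrier in electronic energy above the separated molecules at ωB97M-V/def2-TZVP//B3LYP-D3(BJ)/def2-SVP in the gas phase. The blind forecast of 17.0 kcal/mol for the barrier in electronic energy above the separated molecules at ωB97M-V/def2-TZVP//B3LYP-D3(BJ)/def2-SVP in the gas phase lies 1.4 kcal/mol over the calculated value and counts as a hit.

The same saddle point can be quoted in other kinds of energy. Zero-point energy comes in with a 16.8 kcal/mol barrier in electronic energy with zero-point energy above the separated molecules at ωB97M-V/def2-TZVP//B3LYP-D3(BJ)/def2-SVP in the gas phase. Enthalpy offers a 16.3 kcal/mol barrier in enthalpy above the separated molecules at ωB97M-V/def2-TZVP//B3LYP-D3(BJ)/def2-SVP in the gas phase. Free energy then brings a 29.1 kcal/mol barrier in free energy (harmonic, 1 atm) above the separated molecules at ωB97M-V/def2-TZVP//B3LYP-D3(BJ)/def2-SVP in the gas phase. The treatment of low modes after Grimme gives each vibration an entropy between that of a harmonic oscillator and that of a free rotor, closer to the rotor the softer the vibration, while zero-point energy and enthalpy stay harmonic. That treatment yields a 29.9 kcal/mol barrier in free energy (low modes after Grimme, 1 atm) above the separated molecules at ωB97M-V/def2-TZVP//B3LYP-D3(BJ)/def2-SVP in the gas phase. A change of standard state gives a 27.2 kcal/mol barrier in free energy (harmonic, 1 M) above the separated molecules at ωB97M-V/def2-TZVP//B3LYP-D3(BJ)/def2-SVP in the gas phase. Applied to the low-mode treatment, the same change gives a 28.0 kcal/mol barrier in free energy (low modes after Grimme, 1 M) above the separated molecules at ωB97M-V/def2-TZVP//B3LYP-D3(BJ)/def2-SVP in the gas phase.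

All of these numbers start from the separated molecules. The two partners also form a complex, and the count can start there instead. That starting point carries a 22.0 kcal/mol barrier in electronic energy above the complex of the two partners at ωB97M-V/def2-TZVP//B3LYP-D3(BJ)/def2-SVP in the gas phase. The standard-state free energy from the same point is a 24.9 kcal/mol barrier in free energy (harmonic, 1 M) above the complex of the two partners at ωB97M-V/def2-TZVP//B3LYP-D3(BJ)/def2-SVP in the gas phase.

The last question is where the step leads. The path ends with a reaction energy of -53.6 kcal/mol in electronic energy between the minima at the two ends of the path at ωB97M-V/def2-TZVP//B3LYP-D3(BJ)/def2-SVP in the gas phase. The two sides show a reaction energy of -60.1 kcal/mol in electronic energy between the separate, relaxed molecules of the two sides at ωB97M-V/def2-TZVP//B3LYP-D3(BJ)/def2-SVP in the gas phase. The blind forecast of -30.0 kcal/mol for the reaction energy in electronic energy between the separate, relaxed molecules of the two sides at ωB97M-V/def2-TZVP//B3LYP-D3(BJ)/def2-SVP in the gas phase lies 30.1 kcal/mol over the calculated value. The geometries themselves have a reaction energy of -64.1 kcal/mol in electronic energy between the minima at the two ends of the path at B3LYP-D3(BJ)/def2-SVP in the gas phase.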